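Start with the groups on the reacting atoms, and read them off the reaction as drawn: `C[C:5](C)=[S+:3][O-:8].CC(C)(C)C[C:9]#[CH:4]>>CC(C)(C)C[C:9]1=[CH:4][C:5](C)(C)[S:3][O:8]1`. What stands on C5? Two methyl groups, so C5 carries no hydrogen, and its remaining link is a double bond to S3. S3 in turn holds O8, with a formal plus on S3 and a formal minus on O8. One partner is therefore a chain of three atoms, C5, S3 and O8, with a pair of methyl groups at the carbon end and nothing further at the oxygen end.

And the other partner? It is a terminal alkyne. C4 holds one hydrogen and the triple bond to C9. C9 holds a methylene group, and that methylene group leads on to a tert-butyl group, so one carbon stands between C9 and the branched carbon.

Which atoms end up joined? Look at the product: C5 is bonded to C4, and O8 is bonded to C9. The carbon with the two methyl groups has met the alkyne end with the hydrogen, and the oxygen has met the alkyne end with the side chain. Two bonds form, C5-C4 and O8-C9. The ring in the product has five atoms, and you read it round as C9, C4, C5, S3, O8. C5-S3 drops to a single bond. C4-C9 is a double bond in the product, inside the ring, with the hydrogen on C4 and the side chain on C9. C5 is now a saturated carbon that keeps both methyl groups, and the product is drawn neutral, with the formal charges on S3 and O8 gone.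

What lies between the two sides? A saddle point, and in the calculation the reacting atoms form a ring of five atoms there. How high is it?

No structure was relaxed in a solvent: each number there rests on single points at the gas-phase geometries and is set against the gas phase; energies are electronic, at B3LYP-D3(BJ)/def2-SVP, the barrier counted from the complex of the two partners; 0.5 kcal/mol or less counts as about the same. For the step that joins the two partners into the product ring, the calculation finds a barrier of 22.5 kcal/mol in the gas phase. In acetonitrile the conductor-like model raises the barrier by 1.0 kcal/mol and SMD raises it by 0.3 kcal/mol: the second counts as about the same as in the gas phase. In toluene the conductor-like model raises the barrier by 0.6 kcal/mol and SMD lowers it by 0.2 kcal/mol: the second counts as about the same as in the gas phase. Between the two solvents in the conductor-like model the barrier differs by 0.4 kcal/mol, which counts as about the same. Charges are IAO charges. The labelled atoms are C5, S3 and O8 of the chain of three and C4 and C9 of the alkyne: at them C5-C4 and O8-C9 form, C5-S3 drops to a single bond, C4-C9 goes from a triple to a double bond, and S3-O8 is drawn single on both sides. Signs aside, the labelled atoms bear 0.28 e less charge at the transition state than at the reactant end of the path. Take 100 steps computed alike whose labelled atoms bear over 0.10 e less charge, signs aside, at the transition state: acetonitrile in the conductor-like model lowers the barrier in 31 of them, leaves it about the same in 35 and raises it in 34; this step is among the 34 with the higher barrier; in SMD acetonitrile leaves this step's barrier about the same.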